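`[CH:9]#[N+:2][NH-:4].Fc1c(F)c(F)c([C:8]#[CH:1])c(F)c1F`

We begin with what stands on the reacting atoms. One partner is the same throughout, `[CH:9]#[N+:2][NH-:4]`, with a hydrogen on C9 and a hydrogen on N4. The other partner is a terminal alkyne: C1 carries a hydrogen, and C8 carries the group that we vary. For the pentafluorophenyl member we draw `[CH:9]#[N+:2][NH-:4].Fc1c(F)c(F)c([C:8]#[CH:1])c(F)c1F>>Fc1c(F)c(F)c(-[c:8]2[cH:9][n:2][nH:4][cH:1]2)c(F)c1F`, and for the dimethoxymethyl member we draw `[CH:9]#[N+:2][NH-:4].COC(OC)[C:8]#[CH:1]>>COC(OC)[c:8]1[cH:9][n:2][nH:4][cH:1]1`. Two bonds form, C9-C8 and N4-C1, and the product has a ring of five atoms. The one change we make sits directly on an atom that gains a bond: an aryl ring with five fluorines in one reaction, an acetal carbon with two methoxy groups in the other.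

What should that change do? The forecaster reasoned that the dipole would be the nucleophilic partner, with the barrier set by how well the group on C8 could take up charge. It thought the dimethoxymethyl group would withdraw only inductively and would leave the triple bond close to an unactivated one. The pentafluorophenyl group should pull the empty orbital of the alkyne down and should spread the developing charge at C8 by conjugation. The forecaster concluded that the pentafluorophenyl member would have the lower barrier, and it expected the gap between the two to be clear.

The setting, unless another is named: electronic energy, ωB97M-V/def2-TZVP//B3LYP-D3(BJ)/def2-SVP, the gas phase, with a barrier measured from the separated molecules. On the direction, the blind forecast that the pentafluorophenyl member would have the lower barrier does not hold: the barrier in electronic energy above the separated molecules at ωB97M-V/def2-TZVP//B3LYP-D3(BJ)/def2-SVP in the gas phase for the dimethoxymethyl member, 6.6 kcal/mol, is lower than that for the pentafluorophenyl member, 8.0 kcal/mol. The blind forecast of 2.5 kcal/mol for the gap by which the pentafluorophenyl member would lie below the other, both barriers taken in electronic energy above the separated molecules at ωB97M-V/def2-TZVP//B3LYP-D3(BJ)/def2-SVP in the gas phase, came out 3.9 kcal/mol too large.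

In the calculation, the barrier in electronic energy above the separated molecules at ωB97M-V/def2-TZVP//B3LYP-D3(BJ)/def2-SVP in the gas phase of the dimethoxymethyl member lies 1.4 kcal/mol below that of the pentafluorophenyl member. We set a second pair of barriers beside it: the barrier in electronic energy above the separated molecules at B3LYP-D3(BJ)/def2-SVP in the gas phase for the dimethoxymethyl member, 3.6 kcal/mol, is lower than that for the pentafluorophenyl member, 5.2 kcal/mol.

Now we go to the two transition states and take the bonds one at a time. For what comes next, the bond orders are of Wiberg's kind, in the IAO basis and the charges are IAO charges, at B3LYP-D3(BJ)/def2-SVP. The varied group stands on C8. The next bond to ask about is C9-C8, the new bond at that carbon. C9-C8 at the transition state of the pentafluorophenyl member, 2.41 Å, is longer than that bond at the transition state of the dimethoxymethyl member, 2.30 Å. Now we cross to the hydrogen-bearing carbon of the triple bond. N4-C1 at the transition state of the pentafluorophenyl member, 2.30 Å, is shorter than that bond at the transition state of the dimethoxymethyl member, 2.45 Å.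

How evenly do the two bonds change within each member? N4-C1 and C9-C8 are about equally far along at the transition state of the pentafluorophenyl member, and at the transition state of the dimethoxymethyl member, C9-C8 and N4-C1 are about equally far along. The transition state is early in both members.

What charges do we find on the reacting carbons? On C1, the charge on C1 at the transition state of the dimethoxymethyl member, -0.20 e, is more negative than that at the transition state of the pentafluorophenyl member, -0.17 e. Across the new carbon-carbon bond, the two members are about the same in the charge on C9 and the charge on C8, all at the transition state.

Where does the step end? The reaction energy in electronic energy between the separate, relaxed molecules of the two sides at ωB97M-V/def2-TZVP//B3LYP-D3(BJ)/def2-SVP in the gas phase for the pentafluorophenyl member, -113.3 kcal/mol, and that for the dimethoxymethyl member, -114.2 kcal/mol, are about the same.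

And does the barrier go along with the C9-C8 distance at the transition state?

In this pair the lower barrier in electronic energy above the separated molecules at ωB97M-V/def2-TZVP//B3LYP-D3(BJ)/def2-SVP in the gas phase goes with the shorter C9-C8 distance at the transition state.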